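The first reaction is `C/C(O)=C(/C)[N:7]=[C:11]=O.[H][H]>>C/C(O)=C(/C)[NH:7][CH:11]=O`, and the second reaction is `CC[O:1][C:6](C)=O.[O:4]=[NH:9]>>CC[O:1][NH:9][O:4][C:6](C)=O`. In each drawing, what goes in stands left of the arrow and what comes out stands right of it. The labels mark the atoms whose bonds change, and the discussion stays with those atoms.

The first reaction takes up an open-chain molecule built on a carbon-carbon double bond. One carbon of that double bond carries a methyl group and a hydroxyl group, which is the arrangement of an enol. The other carbon carries a methyl group and the nitrogen N7. That nitrogen is doubly bonded to C11, and C11 is in turn doubly bonded to an oxygen, and these three atoms make up an isocyanate group. The partner is dihydrogen, in which Ha is bonded to Hb and to nothing else.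

The drawing asks for four changes in this one step. Ha-Hb breaks. C11-Hb forms, N7-Ha forms, and N7-C11 drops to a single bond. The two hydrogens of the partner therefore end on neighbouring atoms. What stands at the end and was absent at the start is a formyl group on nitrogen: C11 now bears Hb and still holds its doubly bonded oxygen, while N7 bears Ha. The isocyanate group is gone. The carbon-carbon double bond, the hydroxyl group and both methyl groups are untouched, and they are drawn in the same arrangement on both sides of the arrow. At the transition state the reacting atoms N7, C11, Hb and Ha form a ring of four atoms.

All barriers here stand at ωB97M-V/def2-TZVP on geometries from B3LYP-D3(BJ)/def2-SVP in the gas phase; each barrier is counted from the separated molecules. Zero-point and thermal terms come from a frequency calculation at B3LYP-D3(BJ)/def2-SVP, at 298.15 K. For the first reaction, in kcal/mol: 58.9 in electronic energy, 60.8 with zero-point energy, 58.9 as an enthalpy, 68.2 as a free energy (harmonic, 1 atm), 66.2 as a free energy (low modes after Grimme, 1 M).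

The second reaction begins at an ester, ethyl acetate. Its ethyl group stands on O1, and O1 is bonded to the carbonyl carbon C6, which also carries a methyl group and a doubly bonded oxygen. The partner is a small molecule of three atoms: the nitrogen N9, which carries a hydrogen, doubly bonded to O4.

Here too the drawing asks for four changes. C6-O1 breaks, so the ester is cut in two at that bond. N9-O1 forms, C6-O4 forms, and N9-O4 drops to a single bond. The ethoxy part of the ester ends on N9, and the acetyl part ends on O4. The result is an open chain that runs from the ethyl group through O1, N9 and O4 to C6. C6 still has a single bond to one oxygen and a double bond to another, but the singly bonded neighbour is now O4 and was O1 at the start. The new feature is a nitrogen that stands between two oxygens. The hydrogen on N9 stays where it was drawn, and the ethyl group, the methyl group and the carbonyl oxygen are untouched. At the transition state the reacting atoms O1, C6, O4 and N9 form a ring of four atoms.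

For the second reaction, in kcal/mol: 56.6 in electronic energy, 58.6 with zero-point energy, 57.3 as an enthalpy, 71.2 as a free energy (harmonic, 1 atm), 69.0 as a free energy (low modes after Grimme, 1 M). From 1 atm to 1 M both free-energy barriers fall by 1.9 kcal/mol at 298.15 K (RT ln 24.46): in each reaction two molecules become one saddle point. Apart from the standard state, the last step moves the first reaction's barrier by about -0.2 and the second's by about -0.3 kcal/mol: the low modes' treatment after Grimme.

Read atom by atom, the two drawings share an outline. In each, a double bond between two unlike atoms ends as a single bond, and those atoms remain joined. In each, two bonds form and one breaks, and the two atoms of the breaking bond go to the two ends of that former double bond. The drawings part at the bond that breaks: in the first reaction it joins two hydrogens, and in the second reaction it joins the carbon and the oxygen of an ester. The new bonds part in the same way, with bonds to hydrogen in the first reaction and bonds between carbon, nitrogen and oxygen in the second reaction. The surroundings of the changing atoms differ in much else besides, with an enol framework in the one drawing and ethyl and acetyl groups in the other. Across the two drawings, in the first reaction a hydrogen is among the atoms whose bonds form or break, in the second reaction none is; both start from two molecules and end as one; the two are paired because their electronic barriers lie within 5.0 kcal/mol, their heavy atoms within three, they share no molecule and are not of one class. The first reaction's barrier is the higher by 2.3 kcal/mol in electronic energy and the lower by 2.8 kcal/mol in free energy (low modes after Grimme, 1 M): the two have changed places. Zero-point energy gives -0.1, the step to enthalpy -0.6, the step to free energy -4.6 and the last step +0.2 kcal/mol to the first reaction's barrier less the second's; a plus raises the first reaction's barrier against the second's. Of the four steps the step to free energy moves the gap most; that step leads in 42 of every 100 pairs of this kind (a hydrogen at the changing bonds in one reaction alone; both from two molecules to one) chosen as this one is, computed alike, in which one step leads at all. From enthalpy to free energy (harmonic, 1 atm) the second reaction's barrier shifts by +13.9 and the first reaction's by +9.3 kcal/mol; 4.6 kcal/mol lies between the two steps, and the higher one is the second reaction's. Of the first reaction's step of +9.3 kcal/mol from enthalpy to free energy (harmonic, 1 atm), translation gives +8.3, rotation +1.0, the vibrations 0.0 kcal/mol. The second reaction: translation +10.6, rotation +4.5, vibrations -1.2 kcal/mol: together the step of +13.9 kcal/mol from enthalpy to free energy (harmonic, 1 atm). The gap between the two steps comes from the motion of whole molecules (translation and rotation), 5.8 kcal/mol; 1.2 kcal/mol of it is taken back by the vibrations; the larger of the two differences comes from the motion of whole molecules in 82 of 100 pairs of this kind in which this step leads. This pair's two zero-point steps are about the same; in 67 of 100 pairs of this kind the zero-point step is the lower where a hydrogen is among the atoms whose bonds form or break; this share is counted over all pairs of the kind, and asks only which zero-point step is the lower.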